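Student: How high is the barrier of this step, and which number for it should I quote?

Tutor: Let us begin with the drawing, `CC(=O)c1ccc([C:4]2=[C:6](C)[C:10](=[O:1])[C:3](=[O:2])[O:5]2)cc1>>CC(=O)c1ccc([C:4]([C:6](C)=[C:10]=[O:1])=[O:5])cc1.[C-:3]#[O+:2]`. The five-membered ring holds C4, C6, C10, C3 and O5. C3 carries the exocyclic oxygen O2 and sits between O5 and C10. C10 carries O1, and C6 carries a methyl group. C4 carries a phenyl ring with an acetyl group in the para position. As drawn, O5-C3 and C3-C10 break, and no new sigma bond appears. C3 leaves with O2 as carbon monoxide, and C3-O2 rises to a triple bond. The open product carries a ketene unit made of C6, C10 and O1, C4-C6 has dropped to a single bond, and C4 is now a carbonyl carbon with O5 as its oxygen.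

As drawn, from left to right, this step is a loss of carbon monoxide from a furan-2,3-dione to an alpha-oxoketene.

Now look at what a forecaster made of these structures. The forecaster reasoned that both breaking bonds would already be weakened in the reactant. It reasoned that the ring oxygen O5 could push electron density toward the leaving carbon. The forecaster thought that the aryl group on C4 would help by conjugating with the forming carbonyl. For the overall energy, it expected the products to end above the reactant, since two sigma bonds would be lost and only pi bonding gained.

Let us fix the convention before quoting anything. Unless something else is named, an energy here is an electronic energy at ωB97M-V/def2-TZVP on geometries from B3LYP-D3(BJ)/def2-SVP in the gas phase, and a barrier is counted from the reactant at its lowest located minimum.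

We start from the bare electronic energy, where the calculation finds a 33.2 kcal/mol barrier in electronic energy above the reactant at its lowest located minimum at ωB97M-V/def2-TZVP//B3LYP-D3(BJ)/def2-SVP in the gas phase. The blind forecast of 29.0 kcal/mol for the barrier in electronic energy above the reactant at its lowest located minimum at ωB97M-V/def2-TZVP//B3LYP-D3(BJ)/def2-SVP in the gas phase came out 4.2 kcal/mol too low.

Zero-point energy is the vibrational energy that a molecule keeps even at absolute zero. With that term included, the step has a 30.2 kcal/mol barrier in electronic energy with zero-point energy above the reactant at its lowest located minimum at ωB97M-V/def2-TZVP//B3LYP-D3(BJ)/def2-SVP in the gas phase. Enthalpy comes next, with a 30.9 kcal/mol barrier in enthalpy above the reactant at its lowest located minimum at ωB97M-V/def2-TZVP//B3LYP-D3(BJ)/def2-SVP in the gas phase. Free energy brings a 29.1 kcal/mol barrier in free energy (harmonic, 1 atm) above the reactant at its lowest located minimum at ωB97M-V/def2-TZVP//B3LYP-D3(BJ)/def2-SVP in the gas phase. The other standard state gives a 29.1 kcal/mol barrier in free energy (harmonic, 1 M) above the reactant at its lowest located minimum at ωB97M-V/def2-TZVP//B3LYP-D3(BJ)/def2-SVP in the gas phase. Treating the low modes separately brings a 29.4 kcal/mol barrier in free energy (low modes after Grimme, 1 atm) above the reactant at its lowest located minimum at ωB97M-V/def2-TZVP//B3LYP-D3(BJ)/def2-SVP in the gas phase. With that treatment and the other standard state, the step has a 29.4 kcal/mol barrier in free energy (low modes after Grimme, 1 M) above the reactant at its lowest located minimum at ωB97M-V/def2-TZVP//B3LYP-D3(BJ)/def2-SVP in the gas phase.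

Finally, consider where the step leads. The path ends with a reaction energy of 17.2 kcal/mol in electronic energy between the minima at the two ends of the path at ωB97M-V/def2-TZVP//B3LYP-D3(BJ)/def2-SVP in the gas phase. It also carries a reaction energy of 25.3 kcal/mol in electronic energy between the minima at the two ends of the path at B3LYP-D3(BJ)/def2-SVP in the gas phase. The separate molecules show a reaction energy of 16.4 kcal/mol in electronic energy between the separate, relaxed molecules of the two sides at ωB97M-V/def2-TZVP//B3LYP-D3(BJ)/def2-SVP in the gas phase. The blind forecast of 6.0 kcal/mol for the reaction energy in electronic energy between the separate, relaxed molecules of the two sides at ωB97M-V/def2-TZVP//B3LYP-D3(BJ)/def2-SVP in the gas phase came out 10.4 kcal/mol too low.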